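In `CC(C)C[C@@H:7]([CH:8]=[CH2:3])[O:4][C:9]#[N:5]` the reacting atoms make a chain of six, and the one carbon group on that chain sits at C7. C7 is a stereocentre: it carries a hydrogen, an isobutyl chain, the oxygen O4 and the vinyl group made of C8 and C3. C8 bears one hydrogen, and C3 is a plain methylene end with two hydrogens. On the other side of the oxygen stands the cyano group: C9 is bonded to O4 and triple-bonded to N5, and it bears no hydrogen. N5 closes the chain and carries no further group. The reaction to look at is `CC(C)C[C@@H:7]([CH:8]=[CH2:3])[O:4][C:9]#[N:5]>>CC(C)C/[CH:7]=[CH:8]\[CH2:3][N:5]=[C:9]=[O:4]`. As drawn, from left to right, this step is a [3,3]-sigmatropic rearrangement of an allylic cyanate or thiocyanate to an isocyanate or isothiocyanate.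

The two ends of the chain are the atoms that become joined: N5-C3 forms. At the other place of change, O4-C7 breaks, and the oxygen parts from the carbon that holds the isobutyl chain. Four other bonds change their order. C9-O4 rises to a double bond, and N5-C9 drops from a triple to a double bond. C7-C8 rises to a double bond, and C8-C3 drops to a single bond. At the saddle point the reacting atoms form a ring of six atoms: C7, C8, C3, N5, C9 and O4, in that sequence round the ring.

The product `CC(C)C/[CH:7]=[CH:8]\[CH2:3][N:5]=[C:9]=[O:4]` has two new features. An isocyanate group now hangs from the methylene C3 through nitrogen. A carbon-carbon double bond, drawn cis, joins C7 and C8, each with one hydrogen, and C7 keeps the isobutyl chain. The stereocentre at C7 is gone.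

Geometries from B3LYP-D3(BJ)/def2-SVP; on them electronic energies in the gas phase, barriers from the reactant at its lowest located minimum. This step's barrier reads 17.7 kcal/mol at B3LYP/def2-SVP and 15.1 kcal/mol at B3LYP-D3(BJ)/def2-SVP, a move by -2.6 kcal/mol. Among the 165 steps of its class computed alike the median move is -1.8 kcal/mol; between -2.7 kcal/mol and -0.8 kcal/mol lie eight of ten: this step lies inside that span. A next step of this class computed alike: its barrier at B3LYP/def2-SVP plus the class's median, give or take 1.0 kcal/mol, is what to expect at B3LYP-D3(BJ)/def2-SVP: it held in eight of ten or more of these steps. This step's own sum, 15.9 kcal/mol, misses its barrier at B3LYP-D3(BJ)/def2-SVP by 0.8 kcal/mol: within the allowance; without the median added the miss is 2.6 kcal/mol; this step is itself among the 165 steps counted.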